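Seeing `[H]/N=[C:9](/[C:6](O)=[O:1])[C:4](=C)N>>C=[C:4](N)[O:1][C:6](O)=[C:9]=N`, the forecaster pictured a carbon substituent shifting from carbon to oxygen within one molecule. As drawn, C4 carries an amino group and a methylene end and is bonded to the imine carbon C9. C9 also carries the carboxyl carbon C6, which holds a hydroxyl group and the carbonyl oxygen O1. In the step, the C4-O1 bond forms and the C9-C4 bond breaks. C6-C9 rises to a double bond, and C6-O1 drops to a single bond. The amino group and the methylene end stay on C4, the hydroxyl group stays on C6, and the nitrogen stays on C9.

The forecaster pictured the transition state as a four-centre arrangement of C9, C6, O1 and C4, with C4 bridging C9 and O1. The forecaster judged such a migration across a short chain to be electronically disfavoured, and it expected the barrier to reflect that. The amino group on C4 should temper the cost by stabilizing partial positive character at the bridging carbon. The methylene end should help to spread that charge. The imine nitrogen lone pair and the acid hydroxyl should assist O1 in accepting the new bond. The forecaster judged that these aids would soften the barrier only somewhat. The forecaster reasoned that the enol ether and ketenimine pair would be less stable than the conjugated acid-imine reactant. It expected the step to be endothermic. The forecaster concluded that the saddle point should therefore lie toward the product side, in a late transition state. The breaking C9-C4 bond should be substantially stretched there, and the forming C4-O1 bond should already be fairly short.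

How high is the climb? What follows is electronic energy at ωB97M-V/def2-TZVP on geometries from B3LYP-D3(BJ)/def2-SVP in the gas phase wherever nothing else is named, with each barrier counted from the minimum at the reactant end of the path. The calculation puts the step at a barrier of 96.8 kcal/mol in electronic energy above the minimum at the reactant end of the path at ωB97M-V/def2-TZVP//B3LYP-D3(BJ)/def2-SVP in the gas phase. The blind forecast of 52.0 kcal/mol for the barrier in electronic energy above the minimum at the reactant end of the path at ωB97M-V/def2-TZVP//B3LYP-D3(BJ)/def2-SVP in the gas phase was 44.8 kcal/mol too low. Over the whole step the computed path arrives at a reaction energy in electronic energy between the minima at the two ends of the path at ωB97M-V/def2-TZVP//B3LYP-D3(BJ)/def2-SVP in the gas phase that comes to 52.4 kcal/mol. The path has a single stage.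

The motion across the top of the climb comes next. The mode that carries C4 from C9 to O1 appears as a single imaginary frequency of 573i cm-1. C4-O1 makes up 59% of the stretching of the two forming and breaking bonds in the imaginary mode, and C9-C4 makes up 41% of the stretching of the two forming and breaking bonds in the imaginary mode.

Distances are the next question: how far apart do C4 and O1 stand, and how far apart C9 and C4? In the optimised structure the new bond shows a C4-O1 distance of 1.92 Å at the transition state. The forecast of 1.95 Å for C4-O1 was 0.03 Å too long, which counts as a hit. The path closes with a C4-O1 distance of 1.37 Å at the product end of the path. The other distance opens with a C9-C4 distance of 1.50 Å at the reactant end of the path. The same bond then shows a C9-C4 distance of 2.27 Å at the transition state. The forecast of 2.05 Å for C9-C4 was 0.22 Å too short.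

The electrons remain to be followed. The bond orders are of Wiberg's kind, in the IAO basis and the charges are IAO charges, at B3LYP-D3(BJ)/def2-SVP. Charges on the three atoms at the ends of the forming and breaking bonds come first. C4 carries 0.08 e on C4 at the reactant end of the path, then 0.22 e on C4 at the transition state. C9 carries 0.11 e on C9 at the reactant end of the path, then -0.13 e on C9 at the transition state. O1 carries -0.45 e on O1 at the reactant end of the path, then -0.42 e on O1 at the transition state.

How far have the four changing bonds come? The optimised structure has C4-O1 with a bond order of 0.37 and C9-C4 with a bond order of 0.28. Around C6 the calculation has C6-C9 with a bond order of 1.17 and C6-O1 with a bond order of 1.43. C4-O1 has covered 37% of the way to its product bond order, and C9-C4 has covered 73% of the way to its product bond order. On average the two forming and breaking bonds stand at 55% of their change in bond order. As for the position along the path, the blind forecast that the transition state would be late does not hold: this is a central transition state.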